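How much does the barrier of this step depend on the calculation behind it, and what do I allow for on the next step of its kind?

Start with the groups in the drawing: `C/C(OC(C)(C)C)=[C:7]1/[CH2:3][C:5](=O)[O:1]1>>CC(OC(C)(C)C)=[C:7]=[O:1].O=[C:5]=[CH2:3]`. The step drawn here, read from left to right, is a [2+2] cycloreversion of a 4-alkylidene beta-lactone to two ketenes.

The reactant holds one ring, and that ring has four members. Going round it, the atoms are O1, C5, C3 and C7. C5 is the carbonyl carbon of the lactone: besides its single bonds to O1 and C3, it carries a doubly bonded oxygen outside the ring. C3 is a methylene carbon, with two hydrogens and its two ring bonds, to C5 and C7. O1 is the ring oxygen, joined by single bonds to C5 and C7. C7 carries the double bond that leaves the ring, and at the other end of that double bond stands a carbon with two groups on it, a methyl group and a tert-butoxy group. The reactant has no formal charge on any atom.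

Now the changes. C3-C7 breaks and C5-O1 breaks, and these are opposite bonds of the ring. C3-C5 rises to a double bond, and O1-C7 rises to a double bond. One product is the unsubstituted ketene, in which C3 keeps its two hydrogens and C5 keeps its carbonyl oxygen. In the other, O1 is the ketene oxygen and C7 is the middle carbon, with a double bond on each side, while the methyl and tert-butoxy groups stand on the terminal carbon.

Geometries from B3LYP-D3(BJ)/def2-SVP; on them electronic energies in the gas phase, barriers from the reactant at its lowest located minimum. At M06-2X/def2-TZVP this step's barrier is 51.3 kcal/mol, at ωB97M-V/def2-TZVP 51.9 kcal/mol: a move by +0.6 kcal/mol. Over 54 steps of the class, computed alike, that change has a median of +0.5 kcal/mol; its middle eight tenths run from +0.1 kcal/mol to +1.0 kcal/mol: this step lies inside that span. A small median move, +0.5 kcal/mol: what counts on a next step of this class computed alike is the allowance, 0.5 kcal/mol around the barrier at M06-2X/def2-TZVP with the median added: it held in eight of ten or more of these steps. On this step itself 51.3 kcal/mol with the median added gives 51.8 kcal/mol, 0.1 kcal/mol from the 51.9 kcal/mol at ωB97M-V/def2-TZVP: within that allowance; taken as it is, the barrier at M06-2X/def2-TZVP misses that at ωB97M-V/def2-TZVP by 0.6 kcal/mol; this step is itself among the 54 steps counted.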